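`[H]/[N:5]=[C:2](/[CH:8]=[C:7](N)N)[NH:4]N`

Notes to self on the hydrazinyl shift. Bonds that change as drawn: N4-C7 forms and N4-C2 breaks. Those are the only σ bonds that form or break as drawn, so the nitrogen N4, with its amino group still attached, moves from one carbon to another.

The full labelled reaction is `[H]/[N:5]=[C:2](/[CH:8]=[C:7](N)N)[NH:4]N>>N[C:7](N)([CH:8]=[C:2]=[NH:5])[NH:4]N`. Reading the reactant `[H]/[N:5]=[C:2](/[CH:8]=[C:7](N)N)[NH:4]N`: C2 carries the imine nitrogen N5, the migrating N4 and the carbon C8. C8 is doubly bonded to C7, and C7 holds two amino groups. In the product `N[C:7](N)([CH:8]=[C:2]=[NH:5])[NH:4]N` C7 has four single bonds, to its two amino groups, to N4 and to C8. C7-C8 drops to a single bond. C2-C8 rises to a double bond. C2 is then left with two double bonds, one to C8 and one to N5.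

At the saddle point the reacting atoms form a ring of four atoms: N4, C2, C8 and C7. N4 bridges the two ends of the three-carbon chain while it changes partner.

Questions for the energies. How high is the climb to this four-membered saddle point? How does the product end compare with the reactant end? How much does each number move when the level changes and the geometries stay as optimised?

Convention before any number: unless something else is named, an energy here is an electronic energy at B3LYP-D3(BJ)/def2-SVP in the gas phase, and a barrier is counted from the minimum at the reactant end of the path. For the step at the geometry's own level the calculation gives a barrier of 50.6 kcal/mol in electronic energy above the minimum at the reactant end of the path at B3LYP-D3(BJ)/def2-SVP in the gas phase. Across the step it gives a reaction energy of 29.5 kcal/mol in electronic energy between the minima at the two ends of the path at B3LYP-D3(BJ)/def2-SVP in the gas phase.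

Now the single points, one functional after another. Same functional with the correction term left off: going from B3LYP-D3(BJ)/def2-SVP to B3LYP/def2-SVP//B3LYP-D3(BJ)/def2-SVP, in electronic energy in the gas phase, raises the barrier, counted from the minimum at the reactant end of the path, by 1.3 kcal/mol. The calculation gives a reaction energy of 30.1 kcal/mol in electronic energy between the minima at the two ends of the path at B3LYP/def2-SVP//B3LYP-D3(BJ)/def2-SVP in the gas phase.

Next functional, and a new basis set with it: going from B3LYP-D3(BJ)/def2-SVP to M06-2X/def2-TZVP//B3LYP-D3(BJ)/def2-SVP, in electronic energy in the gas phase, lowers the barrier, counted from the minimum at the reactant end of the path, by 2.7 kcal/mol. Between the two ends the calculation gives a reaction energy of 22.3 kcal/mol in electronic energy between the minima at the two ends of the path at M06-2X/def2-TZVP//B3LYP-D3(BJ)/def2-SVP in the gas phase.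

Third functional: going from B3LYP-D3(BJ)/def2-SVP to ωB97M-V/def2-TZVP//B3LYP-D3(BJ)/def2-SVP, in electronic energy in the gas phase, lowers the barrier, counted from the minimum at the reactant end of the path, by 3.7 kcal/mol. For the two ends the calculation gives a reaction energy of 22.2 kcal/mol in electronic energy between the minima at the two ends of the path at ωB97M-V/def2-TZVP//B3LYP-D3(BJ)/def2-SVP in the gas phase.

All four barriers side by side for later lookup: on the geometries optimised at B3LYP-D3(BJ)/def2-SVP, the saddle point's and those of the minima on both sides, the barrier in electronic energy above the minimum at the reactant end of the path in the gas phase comes to 51.9 kcal/mol at B3LYP/def2-SVP, 47.9 kcal/mol at M06-2X/def2-TZVP, 46.9 kcal/mol at ωB97M-V/def2-TZVP and 50.6 kcal/mol at B3LYP-D3(BJ)/def2-SVP.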